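I start with what the forecaster had in hand. It had the two drawn structures, the list of bonds that change, the method and the medium. It had no energy, no length and no bond order. I put myself in the same place and read the drawing.

The reactant is `c1cncc([C@@H:8]([C:4]#[CH:3])[O:6][CH:7]=[CH2:2])c1`. C8 carries four things: a hydrogen, the pyridyl ring, the alkyne carbon C4 and the ether oxygen O6. O6 leads on to the vinyl group, C7 and then C2. C4 leads on to the terminal alkyne carbon C3. The product is `c1cncc([CH:8]=[C:4]=[CH:3][CH2:2][CH:7]=[O:6])c1`. I compare the two. C2-C3 forms. O6-C8 breaks. C7-O6 rises to a double bond, and that is the aldehyde. C8-C4 rises to a double bond, and that is one arm of the allene. C2-C7 drops to a single bond, and C3-C4 drops from a triple to a double bond. The reacting atoms C2, C7, O6, C8, C4 and C3 close a ring of six at the transition state.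

Now the forecaster's reasoning. The forecaster pictured one cyclic shift of bonds around that ring. It reasoned that the pyridyl ring on C8 should spread out whatever partial positive or radical character develops there as the oxygen leaves. The forecaster inferred that the breaking bond should therefore be clearly stretched at the saddle point, and that the barrier should come out reduced against the parent ether without the ring. It thought that the ring nitrogen would take back a part of this help. The forecaster argued that C3 bears only hydrogen and would get no special help in bonding, and that bending a linear carbon should cost energy. It expected the forming bond to be still long at the saddle point. The forecaster judged that breaking would be moderately advanced and forming incipient. It weighed this together with an energy release that it expected for the step, and it concluded that the transition state should be central.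

I commit to that and turn to the calculation. Geometry comes next. The optimised saddle point has C2-C3 at 2.43 Å at the transition state. The forecast of 2.25 Å for C2-C3 was 0.18 Å too short. For scale, the finished bond has C2-C3 at 1.51 Å at the product end of the path. I move to the ether bond, which starts with O6-C8 at 1.43 Å at the reactant end of the path. The saddle point shows O6-C8 at 1.89 Å at the transition state. On this distance, the forecast of 2.00 Å for O6-C8 was 0.11 Å too long, which counts as a hit. The structure is a true saddle point with a single imaginary frequency of 409i cm-1.

Now the height. A word on convention: barriers are counted from the reactant at its lowest located minimum; unless something else is named they are given in electronic energy, in the gas phase, at ωB97X-D/def2-SVP//B3LYP-D3(BJ)/def2-SVP. The calculation finds a barrier in electronic energy above the reactant at its lowest located minimum at ωB97X-D/def2-SVP//B3LYP-D3(BJ)/def2-SVP in the gas phase that comes to 31.7 kcal/mol. As to that height, the blind forecast of 28.0 kcal/mol for the barrier in electronic energy above the reactant at its lowest located minimum at ωB97X-D/def2-SVP//B3LYP-D3(BJ)/def2-SVP in the gas phase was 3.7 kcal/mol too low. The other side of the step lies at a -30.2 kcal/mol reaction energy in electronic energy between the separate, relaxed molecules of the two sides at ωB97X-D/def2-SVP//B3LYP-D3(BJ)/def2-SVP in the gas phase.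

How far along are the two bonds at the top? I need a definition here: by bond order is meant the Wiberg bond order in the IAO basis, by charge the IAO charge, at B3LYP-D3(BJ)/def2-SVP. The forming bond shows a C2-C3 bond order of 0.23 at the transition state, and C2-C3 stands at 23% of its change in bond order. The ether bond shows an O6-C8 bond order of 0.44, and O6-C8 stands at 52% of its change in bond order. On average the two forming and breaking bonds stand at 38% of their change in bond order. Where that places the saddle point on the path: the blind forecast that the transition state would be central does not hold: the transition state is early.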